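What sits on the reacting atoms? The step runs `COC(OC)[C@@H:2]1[CH2:6][C@@H:3]2[CH:5]=[CH:1][C@H:4]1[CH:11]=[CH:8]2>>COC(OC)[CH:2]=[CH2:6].[cH:3]1[cH:5][cH:1][cH:4][cH:11][cH:8]1`.

As drawn, from left to right, this step is a retro-Diels-Alder loss of an alkene from a bicyclooctadiene to an arene.

The reactant `COC(OC)[C@@H:2]1[CH2:6][C@H:3]2[CH:8]=[CH:11][C@@H:4]1[CH:1]=[CH:5]2` has one substituent, and it stands on C2: a dimethoxymethyl group, whose carbon bears two methoxy groups and one hydrogen. None of the bonds of that group stands among those that change. C2 itself bears one hydrogen as well. C6, its neighbour, is a methylene. C3, C4, C5, C1, C8 and C11 each bear a single hydrogen and no other group.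

How are these atoms joined? C3 and C4 are the two bridgeheads of the bicycle. Three two-carbon bridges link them: C6 and C2, a saturated pair, with C6 on C3 and C2 on C4; C5 and C1, with C5 on C3 and C1 on C4; C8 and C11, with C8 on C3 and C11 on C4. C5-C1 and C11-C8 are the two double bonds. Any two bridges close a ring of six atoms with the bridgeheads.

Which bonds change? C3-C6 breaks and C4-C2 breaks, which cuts the saturated bridge from the bicycle at both its ends. No bond forms between atoms that were apart in the reactant. C2-C6 rises to a double bond. C3-C5, C3-C8, C1-C4 and C4-C11 gain double-bond character, while C5-C1 and C11-C8 give up their drawn double bonds to become ring bonds of the arene.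

What is new in the products? C3, C5, C1, C4, C11 and C8 now make the ring of benzene, `c1ccccc1`. In `[CH2:6]=[CH:2]C(OC)OC`, C2 keeps its hydrogen and the dimethoxymethyl group, and C6 is a methylene end of the new double bond.

Both barriers count from the reactant at its lowest located minimum, at B3LYP-D3(BJ)/def2-SVP, with geometries and harmonic frequencies of that level, as an ideal gas at 298.15 K and 1 atm; in this class one molecule passes through the saddle point. From electronic to Gibbs free energy a barrier adds three changes: zero-point energy, thermal enthalpy, and entropy times minus the temperature. In electronic energy 28.5 kcal/mol, in free energy 25.5 kcal/mol: this reaction's correction comes to -3.0 kcal/mol. The entropy term alone comes to -0.8 kcal/mol: a single molecule keeps its translation and nearly all its rotation on the way to the saddle point. 113 reactions of the class are counted: their median correction is -3.0 kcal/mol, and four of five run from -3.4 kcal/mol to -2.7 kcal/mol; here it lies inside that range. Taking 3.0 kcal/mol off the electronic barrier of each of these reactions gave the one in free energy to within 0.4 kcal/mol in at least four cases in five: the margin to keep. 28.5 kcal/mol less 3.0 kcal/mol leaves 25.5 kcal/mol; computed: 25.5 kcal/mol; the gap, 0.0 kcal/mol, lies inside the margin.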